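`COC(=O)C[C:1]#[N+:2][S-:9].C/[CH:4]=[CH:6]\C=O`

The bonds to deal with are C1-C4, S9-C6, C1-N2 and C4-C6, all four of them in `COC(=O)C[C:1]#[N+:2][S-:9].C/[CH:4]=[CH:6]\C=O>>COC(=O)C[C:1]1=[N:2][S:9][C@@H:6](C=O)[C@H:4]1C`. Reading from left to right, the sulfur atom S9 ends up on C6, so S9-C6 is a new bond. C1, at the other end of the carbon-nitrogen-sulfur chain, ends up on C4, so C1-C4 is a new bond as well. C1-N2 drops to a double bond, and C4-C6 drops to a single bond. No bond breaks outright. The product carries a five-membered ring holding one nitrogen and one sulfur, with the aldehyde group and the methyl group on neighbouring ring carbons. The ester side chain hangs from the ring carbon of the carbon-nitrogen double bond.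

The step drawn here, read from left to right, is a 1,3-dipolar cycloaddition of a nitrile sulfide to an alkene.

Two molecules have to pass one saddle point, so how high is the climb? Once that saddle point is fixed, how much does its height depend on the way the energy is worked out? And where does the step end?

To talk about height at all, the yardstick has to be named: the level is ωB97M-V/def2-TZVP//B3LYP-D3(BJ)/def2-SVP in the gas phase and the energies are given in electronic energy, unless something else is named; a barrier is counted from the separated molecules. The two molecules have to clear a barrier of 6.9 kcal/mol in electronic energy above the separated molecules at ωB97M-V/def2-TZVP//B3LYP-D3(BJ)/def2-SVP in the gas phase. That figure is one quote for this saddle point, and other methods put other figures on the very same structures. With the saddle point and the minima on both sides kept as optimised at B3LYP-D3(BJ)/def2-SVP, the barrier in electronic energy above the separated molecules in the gas phase comes to 2.2 kcal/mol at B3LYP-D3(BJ)/def2-SVP, 4.1 kcal/mol at B3LYP-D3(BJ)/def2-TZVP, 6.6 kcal/mol at M06-2X/6-311+G(d,p), 8.8 kcal/mol at ωB97X-D/def2-TZVP and 6.9 kcal/mol at ωB97M-V/def2-TZVP.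

The method that produced the geometries now serves as the base line, and each comparison below concerns the same saddle point. Take them one at a time. Set against B3LYP-D3(BJ)/def2-SVP, B3LYP-D3(BJ)/def2-TZVP//B3LYP-D3(BJ)/def2-SVP raises the barrier, counted from the separated molecules, by 1.9 kcal/mol, both in electronic energy in the gas phase. Next, set against B3LYP-D3(BJ)/def2-SVP, M06-2X/6-311+G(d,p)//B3LYP-D3(BJ)/def2-SVP raises the barrier, counted from the separated molecules, by 4.4 kcal/mol, both in electronic energy in the gas phase. Then, set against B3LYP-D3(BJ)/def2-SVP, ωB97X-D/def2-TZVP//B3LYP-D3(BJ)/def2-SVP raises the barrier, counted from the separated molecules, by 6.6 kcal/mol, both in electronic energy in the gas phase.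

That leaves the far side of the saddle point, where the ring of the drawing stands. The calculation finds a reaction energy in electronic energy between the minima at the two ends of the path at B3LYP-D3(BJ)/def2-SVP in the gas phase that comes to -32.0 kcal/mol. The step closes with a reaction energy in electronic energy between the minima at the two ends of the path at ωB97M-V/def2-TZVP//B3LYP-D3(BJ)/def2-SVP in the gas phase that comes to -42.6 kcal/mol.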